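How far along its path does the saddle point of the step `CC(=O)[N-:6]/[N+:7](C)=[N:5]/C.C1CC1[CH:4]=[CH2:2]>>CC(=O)[N:6]1[N:7](C)[N:5](C)[CH2:2][C@@H:4]1C1CC1` lie, and where does that place it among the steps of its class?

Two bonds have to be made: N5-C2 forms and N6-C4 forms. Two drawn double bonds have to give way: N5-N7 drops to a single bond and C2-C4 drops to a single bond. The first reactant is `CC(=O)[N-:6]/[N+:7](C)=[N:5]/C`, an open chain of three nitrogen atoms with N7 in the middle. The second reactant is `C1CC1[CH:4]=[CH2:2]`, a molecule with one carbon-carbon double bond between C2 and C4. The product is `CC(=O)[N:6]1[N:7](C)[N:5](C)[CH2:2][C@@H:4]1C1CC1`.

The step drawn here, read from left to right, is a 1,3-dipolar cycloaddition of an azimine to an alkene.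

Now the atoms one at a time. In the first reactant, N6 carries the formal negative charge and bears the acetyl group, so the carbonyl carbon sits directly on a reacting atom. N7 carries the formal positive charge and bears a methyl group. N5 is the other end of the chain; it is joined to N7 by the drawn double bond and also bears a methyl group. In the second reactant, C2 is a terminal methylene carbon with no substituent. C4 bears one hydrogen and the cyclopropyl group. The two ends of the alkene therefore differ as drawn, and the drawn product pairs them in one way: the methylene carbon C2 goes to the methyl-bearing N5, and the cyclopropyl-bearing C4 goes to the acetyl-bearing N6.

The product has no formal charges. Its ring runs through N6, N7, N5, C2 and C4, and all of the bonds in that ring are drawn single. The acetyl group stays on N6, and a methyl group stays on each of N7 and N5. C4 is a stereocentre as drawn, with the cyclopropyl group on it. The three-membered carbon ring of that group is drawn unopened in the product. At the saddle point, the reacting atoms form a ring of five atoms, and the shape of that transition state is exo.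

Energies are electronic, at B3LYP-D3(BJ)/def2-SVP in the gas phase, counted from the complex of the two partners; how far a bond has come means the share made of its change in Wiberg bond order between the path's two ends. The step has a barrier of 12.9 kcal/mol and a reaction energy of -29.3 kcal/mol. At the saddle point N5-C2 measures 2.05 Å (bond order 0.43) and N6-C4 measures 2.20 Å (bond order 0.32). 39%: so far, on the mean, the two forming bonds have come at the saddle point; over 45 steps of the class, computed alike, the median is 39%, and the middle eight tenths run from 35% to 41%: this step lies inside that span. These steps split at their median reaction energy, -26.9 kcal/mol: the more downhill half has its saddle points at a median of 38%, the other half at 40%: in this class the bonds have come less far at the saddle points of the more downhill steps; this step is of the more downhill half. Taken class by class, 87 classes computed alike: the classes' saddle points lie at a median of 27% in the third with the most downhill median reaction energies (-107.9 kcal/mol to -31.5 kcal/mol), 39% in the middle third, 51% in the third at the uphill end (-9.5 kcal/mol to +39.7 kcal/mol); this step's class, at -26.9 kcal/mol, belongs to the middle third; for related steps textbooks know this direction, the more downhill the earlier the saddle point, as the Hammond postulate. A next step of this step's class has 4 points to allow for around the class's median: eight of ten or more of its steps keep within that; less far the more downhill that next step is.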